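In the bicyclic reactant `COC[C@@]1(C(=O)OC)C[C@H:3]2[C:6](=O)[O:4][C@@H:5]1[CH:7]=[CH:2]2`, the reacting atoms C3 and C5 are the two bridgehead carbons, and each carries one hydrogen. C5 is bonded to a quaternary ring carbon that bears a methoxymethyl group and a methyl ester group. C3 is bonded to a ring methylene group, and this methylene joins it to the same quaternary carbon. Between the bridgeheads runs a lactone bridge: C3 bears the carbonyl carbon C6, and C5 bears the ring oxygen O4. The other bridge is the alkene C2-C7, with C2 attached to C3 and C7 attached to C5. C2 and C7 each carry one hydrogen and no substituent. The products are carbon dioxide, `O=C=O`, and the cyclohexadiene `COC[C@]1(C(=O)OC)C=CC=CC1`.

The step drawn here, read from left to right, is a retro-Diels-Alder loss of carbon dioxide from the bicyclic adduct of a 2-pyrone and an alkene.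

One molecule goes in and two come out. Two bonds break: C3-C6, which joins carbon to carbon, and C5-O4, which joins carbon to oxygen. C6 and O4 stay bonded to each other and leave with the carbonyl oxygen of C6 as carbon dioxide, and O4-C6 rises to a double bond. In the remaining ring, C3-C2 rises to a double bond, C7-C5 rises to a double bond, and C2-C7 drops to a single bond. The carbocycle of the reactant has six ring atoms and keeps all of them in the product. It holds one double bond in the reactant and two conjugated double bonds in the product. The quaternary carbon and the ring methylene stay saturated, and the methoxymethyl and methyl ester groups stay in place on the quaternary carbon. C3 and C5 are stereocentres in the reactant and become alkene carbons in the product, each still with its one hydrogen. The quaternary carbon is the one stereocentre left in the product. In the product, C5 is the alkene carbon attached to the quaternary carbon, and C3 is the alkene carbon attached to the methylene.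

Counted from the minimum at the reactant end of the path, the energies are electronic, at B3LYP-D3(BJ)/def2-SVP in the gas phase; how far a bond has come is measured by the share made of its change in Wiberg bond order from end to end of the path. 32.9 kcal/mol is the barrier, -7.3 kcal/mol the reaction energy. The saddle point in numbers: C3-C6 1.78 Å (bond order 0.60) and C5-O4 2.20 Å (bond order 0.27). The 246 steps of its class, computed alike, have a median of 54% for how far the two breaking bonds have come at the saddle point, and eight of ten lie between 53% and 55%; here it is 54% on the mean: this step lies at that median. Up to a reaction energy of -9.5 kcal/mol, their median, these steps make up the more downhill half, with saddle points at a median of 54%; the other half at 54%: within a point of each other: in this class the two halves do not part; this step is of the less downhill half. Beside two other classes computed alike, from the most downhill on, each with its median reaction energy and the median of how far the bonds have come at its saddle points: a [2+2] cycloaddition of a ketene with an alkyne to a cyclobutenone, 54 steps: -40.7 kcal/mol, 36%; this step's class, 246 steps: -9.5 kcal/mol, 54%; a [2+2] cycloreversion of a 4-alkylidene beta-lactone to two ketenes, 54 steps: +24.5 kcal/mol, 57%. Over the steps of this step's class the bond in C3-C6's place is the further along at the saddle point in 0 of every 100, the one in C5-O4's place in 100; in 0 the two are level or no call can be made; in this step C5-O4 is the further along. Eight of ten or more of the steps of this step's class keep within one point of its median; allow for as much on a next step of the class. With the geometries unchanged, a better level, ωB97M-V/def2-TZVP, gives this step a barrier of 40.2 kcal/mol.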